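`O=[S@:8]1[CH2:9][CH:3]=[CH:5][C@@H:2](c2cccc(F)c2)[O:4]1`

C2 carries a fluorophenyl ring and is bonded to the ring oxygen O4. O4 is bonded to S8, which bears a second oxygen and is joined to the methylene carbon C9. C3 and C5 share the double bond of this six-membered ring, with C3 next to C9 and C5 next to C2. The step as drawn is `O=[S@:8]1[CH2:9][CH:3]=[CH:5][C@@H:2](c2cccc(F)c2)[O:4]1>>O=[S:8]=[O:4].Fc1cccc(/[CH:2]=[CH:5]/[CH:3]=[CH2:9])c1`.

The step drawn here, read from left to right, is a retro-hetero-Diels-Alder loss of sulfur dioxide from a sultine to a diene.

What has to change? C9-S8 and C2-O4 break, and the ring opens. C9-C3 and C5-C2 each rise to a double bond, O4-S8 rises to a double bond, and C3-C5 drops to a single bond. The reacting atoms form a ring of six atoms in the transition state, which is endo.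

What should one anticipate from these structures? The forecaster judged this ring fragile, and it expected sulfur dioxide to leave under mild heating. The forecaster reasoned that the stability of sulfur dioxide and the aryl conjugation of the new diene should roughly pay for the bonds lost. It expected a reaction energy close to thermoneutral and slightly downhill.

How high is the climb? Unless something else is named, an energy here is an electronic energy at ωB97M-V/def2-TZVP on geometries from B3LYP-D3(BJ)/def2-SVP in the gas phase, and a barrier is counted from the reactant at its lowest located minimum. The calculation finds a barrier in electronic energy above the reactant at its lowest located minimum at ωB97M-V/def2-TZVP//B3LYP-D3(BJ)/def2-SVP in the gas phase that comes to 19.9 kcal/mol. The blind forecast of 23.0 kcal/mol for the barrier in electronic energy above the reactant at its lowest located minimum at ωB97M-V/def2-TZVP//B3LYP-D3(BJ)/def2-SVP in the gas phase lies 3.1 kcal/mol over the calculated value.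

Does the kind of energy move that number? Take one kind at a time. Next comes a barrier in electronic energy with zero-point energy above the reactant at its lowest located minimum at ωB97M-V/def2-TZVP//B3LYP-D3(BJ)/def2-SVP in the gas phase that comes to 18.3 kcal/mol. Then stands a barrier in enthalpy above the reactant at its lowest located minimum at ωB97M-V/def2-TZVP//B3LYP-D3(BJ)/def2-SVP in the gas phase that comes to 18.5 kcal/mol. The first free energy brings a barrier in free energy (harmonic, 1 atm) above the reactant at its lowest located minimum at ωB97M-V/def2-TZVP//B3LYP-D3(BJ)/def2-SVP in the gas phase that comes to 17.8 kcal/mol. The treatment of the low modes brings a barrier in free energy (low modes after Grimme, 1 atm) above the reactant at its lowest located minimum at ωB97M-V/def2-TZVP//B3LYP-D3(BJ)/def2-SVP in the gas phase that comes to 18.1 kcal/mol. A free energy's standard state is the reference concentration, or pressure, at which each species is counted. The other standard state brings a barrier in free energy (harmonic, 1 M) above the reactant at its lowest located minimum at ωB97M-V/def2-TZVP//B3LYP-D3(BJ)/def2-SVP in the gas phase that comes to 17.8 kcal/mol. Its partner is a barrier in free energy (low modes after Grimme, 1 M) above the reactant at its lowest located minimum at ωB97M-V/def2-TZVP//B3LYP-D3(BJ)/def2-SVP in the gas phase that comes to 18.1 kcal/mol.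

What do other levels give on the same structures? On the geometries optimised at B3LYP-D3(BJ)/def2-SVP, the saddle point's and those of the minima on both sides, the barrier in electronic energy above the reactant at its lowest located minimum in the gas phase comes to 16.5 kcal/mol at B3LYP-D3(BJ)/def2-SVP, 23.8 kcal/mol at M06-2X/6-31G(d), 21.2 kcal/mol at PBE0-D3(BJ)/def2-SVP, 16.0 kcal/mol at PBE0-D3(BJ)/def2-TZVP and 19.9 kcal/mol at ωB97M-V/def2-TZVP. Three shifts set these beside the geometry's own level. Going from B3LYP-D3(BJ)/def2-SVP to M06-2X/6-31G(d)//B3LYP-D3(BJ)/def2-SVP, in electronic energy in the gas phase, raises the barrier, counted from the reactant at its lowest located minimum, by 7.3 kcal/mol. Going from B3LYP-D3(BJ)/def2-SVP to PBE0-D3(BJ)/def2-SVP//B3LYP-D3(BJ)/def2-SVP, in electronic energy in the gas phase, raises the barrier, counted from the reactant at its lowest located minimum, by 4.7 kcal/mol. Going from B3LYP-D3(BJ)/def2-SVP to PBE0-D3(BJ)/def2-TZVP//B3LYP-D3(BJ)/def2-SVP, in electronic energy in the gas phase, moves the barrier, counted from the reactant at its lowest located minimum, by 0.5 kcal/mol, which counts as about the same.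

What does a surrounding medium do? Going from the gas phase to a conductor-like polarizable continuum model of acetonitrile at B3LYP-D3(BJ)/def2-SVP, in electronic energy, moves the barrier, counted from the reactant at its lowest located minimum, by 0.9 kcal/mol, which counts as about the same, and going from the gas phase to the SMD (solvation model based on density) continuum model of acetonitrile at B3LYP-D3(BJ)/def2-SVP, in electronic energy, moves the barrier, counted from the reactant at its lowest located minimum, by 0.6 kcal/mol, which counts as about the same. Next to these, going from the gas phase to a conductor-like polarizable continuum model of toluene at B3LYP-D3(BJ)/def2-SVP, in electronic energy, moves the barrier, counted from the reactant at its lowest located minimum, by 0.5 kcal/mol, which counts as about the same, and going from the gas phase to the SMD (solvation model based on density) continuum model of toluene at B3LYP-D3(BJ)/def2-SVP, in electronic energy, moves the barrier, counted from the reactant at its lowest located minimum, by 0.3 kcal/mol, which counts as about the same.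

Where does the step lead? The path has a reaction energy of 4.4 kcal/mol in electronic energy between the minima at the two ends of the path at B3LYP-D3(BJ)/def2-SVP in the gas phase. It also has a reaction energy of 2.9 kcal/mol in electronic energy between the minima at the two ends of the path at ωB97M-V/def2-TZVP//B3LYP-D3(BJ)/def2-SVP in the gas phase. The step has a reaction energy of 5.1 kcal/mol in electronic energy between the separate, relaxed molecules of the two sides at ωB97M-V/def2-TZVP//B3LYP-D3(BJ)/def2-SVP in the gas phase. The blind forecast of -3.0 kcal/mol for the reaction energy in electronic energy between the separate, relaxed molecules of the two sides at ωB97M-V/def2-TZVP//B3LYP-D3(BJ)/def2-SVP in the gas phase lies 8.1 kcal/mol under the calculated value.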